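`CO[C:4]1=[N:2][C@H:7](c2ccc([N+](=O)[O-])cc2)[CH2:9]1`

The bonds to follow are C9-C7, C9-C4, N2-C7 and C4-N2, in the step `CO[C:4]1=[N:2][C@H:7](c2ccc([N+](=O)[O-])cc2)[CH2:9]1>>CO[C:4](/[N:2]=[CH:7]/c1ccc([N+](=O)[O-])cc1)=[CH2:9]`. The step drawn here, read from left to right, is a four-electron ring opening of a 1-azetine.

What is the starting molecule? It is a four-membered ring of C4, N2, C7 and C9, with one double bond in the ring, between C4 and N2. C7 and C9 are the two saturated ring carbons, and they are bonded to each other. C9 is also bonded to C4, and C7 to N2.

What does the product look like? It is an open chain with the atoms in the sequence C9, C4, N2, C7. Two double bonds stand in it, one between C9 and C4 and one between N2 and C7, and a single bond joins C4 and N2. The four-membered ring is gone. The double bond at C7 is drawn trans, with C4 and the aryl group on opposite sides.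

Which bonds change, then? One bond breaks: C9-C7, the ring bond between the two saturated carbons. No bond forms between atoms that were apart in the reactant. The other three bonds change their order. C9-C4 rises to a double bond. N2-C7 rises to a double bond. C4-N2 drops to a single bond.

What does the step carry at its reacting atoms? C4 bears a methoxy group, joined through its oxygen. C7 bears one hydrogen and a benzene ring with a nitro group para to C7. In the reactant C7 is a stereocentre, drawn with one configuration, and in the product it is a doubly bonded carbon with that hydrogen and that ring. C9 bears two hydrogens on both sides of the arrow, and in the product it is a methylene end. N2 bears no substituent on either side.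

Does anything shift apart from these four bonds? The methoxy group, the nitro group and the hydrogens stand on the same atoms on both sides of the arrow.

At B3LYP-D3(BJ)/def2-SVP in the gas phase: electronic energies, counted from the minimum at the reactant end of the path; a bond's progress is the share made of its change in Wiberg bond order between the path's two ends. 29.5 kcal/mol is the barrier, -0.3 kcal/mol the reaction energy. At the saddle point C9-C7 measures 2.17 Å (bond order 0.53).

The 284 steps of its class, computed alike, have a median of 46% for how far the breaking bond has come at the saddle point, and eight of ten lie between 44% and 50%; here it is 49%: this step lies at the upper edge of that span, within a point of its end. Cut in two at their median reaction energy, -6.2 kcal/mol, these steps part so: the more downhill half has its saddle points at a median of 45%, the other half at 47%: in this class the bonds have come less far at the saddle points of the more downhill steps; this step is of the less downhill half. Three classes, computed alike and ordered by their median reaction energies, each with that median and, behind it, the median of how far the bonds have come at its saddle points: a 1,3-dipolar cycloaddition of an azomethine ylide to an alkene, 258 steps: -43.0 kcal/mol, 27%; a [3,3]-sigmatropic rearrangement of an allylic imidate to an amide (the Overman type), 90 steps: -19.1 kcal/mol, 45%; this step's class, 284 steps: -6.2 kcal/mol, 46%. Eight of ten or more of the steps of this step's class keep within 4 points of its median; allow for as much on a next step of the class; less far the more downhill that next step is. On the same geometries the more reliable ωB97M-V/def2-TZVP gives this step a barrier of 35.1 kcal/mol and a reaction energy of +6.5 kcal/mol. In electronic energy the step is therefore uphill, not downhill. At ωB97M-V/def2-TZVP the median reaction energy for this step's class would be about -1 kcal/mol in place of -6.2 kcal/mol.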